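The ethyl member: `CC[C-:4]([N+:10]#[C:8]C)[CH:6]=[C:2](C)[CH3:5]>>CC[C:4](/[N:10]=[CH:8]/C)=[CH:6]/[C:2](C)=[CH2:5]`

The 2-furyl member: `C[C:8]#[N+:10][C-:4](c1ccco1)[CH:6]=[C:2](C)[CH3:5]>>C/[CH:8]=[N:10]/[C:4](c1ccco1)=[CH:6]\[C:2](C)=[CH2:5]`

Taken from left to right as drawn, each of the two reactions is a [1,6] shift of hydrogen from a methyl group, cis to the dipole on the far carbon of the vinyl group, to the nitrile carbon of a C-vinyl nitrile ylide, giving a 2-azatriene.

Both members share one reacting skeleton. On the left-hand side, C8 bears a methyl group and is triply bonded to N10, N10 is joined to C4, and C4 is joined to C6. C6 is doubly bonded to C2, which carries two methyl groups, one of them C5 with H5 on it. Each left-hand side has a positive charge on N10 and a negative charge on C4; each right-hand side carries no formal charge. The right-hand side has the new bond H5-C8, and H5-C5 is lost. C5-C2 rises to a double bond, C6-C4 rises to a double bond, and C2-C6 drops to a single bond. The link between the nitrile carbon and the nitrogen is triple on the left-hand side and double on the right-hand side. The one group that is changed stands on C4. The ethyl member has an ethyl group there, attached through its methylene carbon; the 2-furyl member has a furan ring, attached through the ring carbon next to the ring oxygen. On both sides of each reaction, the group sits on C4, an atom of C6-C4, and its attached atom is three bonds from C8 and four bonds from C5.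

A difference of 1.0 kcal/mol or less is too close to call; above that, the lower reaction energy is the more negative or less positive one; for both members the reaction energy is taken between the reactant and the product, each at its lowest located minimum, right-hand side less left-hand side; structures are not part of the comparison: reactants and products are those optimised at B3LYP-D3(BJ)/def2-SVP for both levels; neither the kind of energy nor the medium changes: each number is an electronic reaction energy in the gas phase.

The reaction energies at B3LYP-D3(BJ)/def2-SVP are -21.8 kcal/mol (the ethyl member) and -20.5 kcal/mol (the 2-furyl member); the two differ by 1.3 kcal/mol, with the ethyl member the lower.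

For the reaction energy at ωB97M-V/def2-TZVP the calculation returns -25.2 kcal/mol for the ethyl member and -25.2 kcal/mol for the 2-furyl member; the two are the same to the tenth: too close to call.

The difference, the 2-furyl member's reaction energy less the ethyl member's, is what a formal exchange would cost or give: the 2-furyl member's reaction forwards together with the ethyl member's backwards.

From B3LYP-D3(BJ)/def2-SVP to ωB97M-V/def2-TZVP, -3.4 kcal/mol is the shift of the ethyl member's reaction energy and -4.7 kcal/mol that of the 2-furyl member's; the difference was +1.3 kcal/mol and becomes 0.0 kcal/mol: a change of 1.3 kcal/mol.

In this class, where 123 pairs of 113 reactions are counted, by size, reaction energies shift by 3.7 kcal/mol in the median and differences change by 0.7 kcal/mol; eight in ten differences change by no more than 1.2 kcal/mol; for the 88 pairs that can be ranked at B3LYP-D3(BJ)/def2-SVP, the ranking at ωB97M-V/def2-TZVP is the same in 69, reversed in none and too close to call in 19; this pair was itself counted for the class.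

For one more pair from the class, take the difference at ωB97M-V/def2-TZVP to be its value at B3LYP-D3(BJ)/def2-SVP: within 1.2 kcal/mol of that value eight times out of ten; in 69 of the 88 ranked pairs the lower member stays the same; one reaction energy alone shifts by 3.7 kcal/mol in the median, at least double the 0.7 kcal/mol of a difference; the 1.2 kcal/mol reflects how the differences scatter, not how accurate either level is.

The rule, applied to this pair, misses by 1.3 kcal/mol, outside the 1.2 kcal/mol allowed; at B3LYP-D3(BJ)/def2-SVP the lower reaction energy belongs to the ethyl member; at ωB97M-V/def2-TZVP the call is too close.

How often such an estimate holds was counted on some computed cases of the class; for further cases it may hold less often.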